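Good morning, and look at the board: `[n:9]1(nc(c2ccccc2c1=O)Cn1cc2c(cc(c(OCC3CC3)c2)Cl)n1)[CH:6]C.[CH2:2]=[CH:3]C#N>>C(Oc1cc2c(cc1Cl)nn(c2)Cc1n[n:9]([C@@H:6](C)[CH2:2][CH:3]C#N)c(=O)c2ccccc12)C1CC1`. The forecaster reasoned that the unpaired electron would sit on C3 beside the cyano group, where it should be stabilised. The drawing shows an addition of a carbon radical to an alkene that bears an acceptor group. What can you read off the drawing yourself? C6 carries a methyl group and is bonded to the ring nitrogen N9. C2 is the methylene end of the acrylonitrile, and C3 bears the cyano group. One bond forms, C6-C2, and C2-C3 drops to a single bond.

What would you forecast from that alone? The forecaster reasoned that the lone pair on N9 would make the radical fairly nucleophilic. The cyano group should lower the acceptor orbital of the alkene, and charge transfer should help the transition state. The forecaster thought the step would be clearly exothermic because a sigma bond would replace a pi bond. The transition state should then be early, with a long forming bond. How long? A secondary C6 with a large ring should hold the forming bond a little beyond that of a simple alkyl radical, and some lost delocalisation on pyramidalising should do the same. And how high is the climb? The forecaster judged that the acrylonitrile could lie against the large ring framework and attract it through its polar cyano group. Part of that attraction should be lost to bring C2 up to C6. The barrier should therefore stand above the intrinsic value for the addition.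

Now turn to the calculation. Behind both energies and geometries stands OrbMol v2, a neural network potential. The measure is gas-phase electronic energy, from the complex of the two partners. What does the addition cost? The computation finds a 5.2 kcal/mol barrier. The blind guess of 9.5 kcal/mol for the barrier ended up 4.3 kcal/mol too high. For the whole step, you get a -20.9 kcal/mol reaction energy from one end of the path to the other. The barrier is counted from a single conformer and arrangement of the partners, and a lower one is not ruled out.

Now the geometry, one bond at a time. What about the alkene bond? The optimised structures put C2-C3 at 1.33 Å at the path's start, C2-C3 at 1.36 Å in the transition structure and C2-C3 at 1.49 Å at the product end. For the bond between C6 and the ring nitrogen, you read C6-N9 at 1.37 Å in the path's first minimum, C6-N9 at 1.38 Å at the saddle and C6-N9 at 1.47 Å at the path's end. And the new bond itself? The computed geometries give C6-C2 at 1.55 Å at the path's end and C6-C2 at 2.24 Å at the transition state. The guess of 2.30 Å for C6-C2 lay 0.06 Å too long. The potential imitates ωB97M-V with def2-TZVPD.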